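The two reactants are `CC(=O)/[CH:7]=[CH:3]/[CH:9]=[CH2:6]` and `C=C[CH:2]=[O:5]`, and the product is `C=C[C@@H:2]1[C@H:7](C(C)=O)[CH:3]=[CH:9][CH2:6][O:5]1`. In the first molecule an acetyl group sits on C7, which is one end of the four-carbon chain C7, C3, C9, C6; the other end, C6, is an unsubstituted methylene. In the second molecule C2 carries a vinyl group and is doubly bonded to O5. As drawn, C7-C2 forms and C6-O5 forms, so a ring closes. C3-C9 rises to a double bond, while C7-C3, C9-C6 and C2-O5 each drop to a single bond. The reacting atoms form a ring of six atoms at the transition state, which is endo and has the acetyl carbonyl group s-cis to the reacting C7-C3 double bond.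

The forecaster reasoned that the acetyl group drains electron density from C7. It reasoned that the aldehyde partner gets scant help from its vinyl group, and that no acid assists the oxygen. The forecaster judged a carbonyl to be a reluctant partner for such a ring closure, so a high barrier was expected. For the reaction energy, the forecaster expected an energy release from the exchange of two pi bonds for two sigma bonds. It thought that this release would be reduced by the loss of a strong carbonyl pi bond and of the conjugation in both reactants.

A convention is needed for the energies: barriers are counted from the separated molecules; unless something else is named they are given in electronic energy, in the gas phase, at ωB97M-V/def2-TZVP//B3LYP-D3(BJ)/def2-SVP. On that footing the calculation gives a barrier in electronic energy above the separated molecules at ωB97M-V/def2-TZVP//B3LYP-D3(BJ)/def2-SVP in the gas phase that comes to 25.9 kcal/mol. The blind forecast of 31.0 kcal/mol for the barrier in electronic energy above the separated molecules at ωB97M-V/def2-TZVP//B3LYP-D3(BJ)/def2-SVP in the gas phase was 5.1 kcal/mol too high. Concerning the energy of the product side, the blind forecast of -14.0 kcal/mol for the reaction energy in electronic energy between the separate, relaxed molecules of the two sides at ωB97M-V/def2-TZVP//B3LYP-D3(BJ)/def2-SVP in the gas phase was 6.2 kcal/mol too high.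

The starting point of the count is the next variable. With the same saddle point the calculation finds a barrier in electronic energy above the complex of the two partners at ωB97M-V/def2-TZVP//B3LYP-D3(BJ)/def2-SVP in the gas phase that comes to 28.8 kcal/mol. At the level of the geometry itself, counted from the complex of the two partners the barrier in electronic energy at B3LYP-D3(BJ)/def2-SVP in the gas phase is 4.2 kcal/mol higher than counted from the separated molecules. One caution: in a basis of this size each partner borrows the other's basis functions once the two are close, which lowers the complex and the transition state by a few kcal/mol against the separated molecules (basis-set superposition).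

The level of theory is the remaining variable: with the saddle point and the minima on both sides kept as optimised at B3LYP-D3(BJ)/def2-SVP, the barrier in electronic energy above the separated molecules in the gas phase comes to 20.2 kcal/mol at B3LYP-D3(BJ)/def2-SVP, 23.5 kcal/mol at M06-2X/6-311+G(d,p), 24.5 kcal/mol at M06-2X/def2-TZVP, 21.0 kcal/mol at PBE0-D3(BJ)/def2-TZVP and 25.9 kcal/mol at ωB97M-V/def2-TZVP. Against the geometry's own level, going from B3LYP-D3(BJ)/def2-SVP to M06-2X/6-311+G(d,p)//B3LYP-D3(BJ)/def2-SVP, in electronic energy in the gas phase, raises the barrier, counted from the separated molecules, by 3.3 kcal/mol. With the other basis for that functional, going from B3LYP-D3(BJ)/def2-SVP to M06-2X/def2-TZVP//B3LYP-D3(BJ)/def2-SVP, in electronic energy in the gas phase, raises the barrier, counted from the separated molecules, by 4.3 kcal/mol. Finally, going from B3LYP-D3(BJ)/def2-SVP to PBE0-D3(BJ)/def2-TZVP//B3LYP-D3(BJ)/def2-SVP, in electronic energy in the gas phase, moves the barrier, counted from the separated molecules, by 0.8 kcal/mol, which counts as about the same.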